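The groups around the reacting atoms can be read straight from the drawn reaction: `C[CH:4]=[N+:6]=[N-:1].C[C:8]([N+](=O)[O-])=[CH2:2]>>C[C@@H:4]1[N:6]=[N:1][C@:8](C)([N+](=O)[O-])[CH2:2]1`. In the diazo compound, C4 carries a methyl group and one hydrogen and is doubly bonded to N6. N6 bears a formal positive charge and is doubly bonded in turn to the terminal N1, which bears a formal negative charge. In the nitroalkene, C8 carries a methyl group and a nitro group, and C2 is the methylene end of the double bond. Both substituents of the alkene thus stand on one carbon, and C2 holds hydrogens alone.

The diazo compound offers a chain of three atoms, C4, N6 and N1, with a carbon at one end and a nitrogen at the other. The alkene offers two carbon ends. The drawn product pairs them in one definite way: C4 is joined to the methylene end C2, and N1 is joined to C8, the carbon that holds the nitro group. C4-C2 forms and N1-C8 forms in the same step. C4-N6 drops to a single bond, and C2-C8 drops to a single bond. N6 and N1 are drawn with a double bond between them on both sides of the arrow, and the formal charges on these two atoms are absent from the product. The nitro group stands unchanged as drawn on C8, and neither methyl group is touched.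

In the product, C4, N6, N1, C8 and C2 make up a ring of five atoms, in that order. C2 is now the ring methylene between C4 and C8, and C4 and C8 are both drawn as stereocentres: C4 with its methyl group and hydrogen, C8 with its methyl group and nitro group. At the saddle point the reacting atoms form a ring of five atoms.

No structure was relaxed in a solvent: each number there rests on single points at the gas-phase geometries and is set against the gas phase; energies are electronic, at B3LYP-D3(BJ)/def2-SVP, the barrier counted from the complex of the two partners; 0.5 kcal/mol or less counts as about the same. The calculation finds a barrier of 9.0 kcal/mol in the gas phase for this step. Acetonitrile lowers the barrier by 2.8 kcal/mol in the conductor-like model and lowers it by 2.5 kcal/mol in SMD. Toluene lowers the barrier by 1.4 kcal/mol in the conductor-like model and lowers it by 1.0 kcal/mol in SMD. Of the two solvents in the conductor-like model, acetonitrile gives the lower barrier, by 1.4 kcal/mol. Charges are IAO charges. The labelled atoms are C4, N6 and N1 of the diazo compound and C2 and C8 of the alkene, and at them C4-C2 and N1-C8 form and C4-N6 and C2-C8 each drop to a single bond. Signs aside, the labelled atoms bear 0.33 e less charge at the transition state than at the reactant end of the path. Take 100 steps computed alike whose labelled atoms bear over 0.10 e less charge, signs aside, at the transition state: acetonitrile in the conductor-like model lowers the barrier in 31 of them, leaves it about the same in 36 and raises it in 33; this step is among the 31 with the lower barrier; in SMD acetonitrile lowers this step's barrier.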